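I start with the bonds of `FC(F)(F)[C:8]1=[N:1][C@@H:4](C2CCC2)[CH2:2]1>>FC(F)(F)[C:8](/[N:1]=[CH:4]/C1CCC1)=[CH2:2]`. C2-C4 breaks. C2-C8 rises to a double bond. N1-C4 rises to a double bond. C8-N1 drops to a single bond.

Now I read the drawing atom by atom. The reactant carries two four-membered rings. The azetine ring runs N1, C8, C2, C4 and back to N1. The trifluoromethyl group stands on C8. The cyclobutyl group stands on C4. C2 is a methylene carbon on both sides of the arrow. C4 bears one hydrogen on both sides. In the product the chain runs C2, C8, N1, C4. The cyclobutyl ring comes through untouched.

The step drawn here, read from left to right, is a four-electron ring opening of a 1-azetine.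

I commit to three questions now. How high is the saddle point between these two structures? From which zero is that height counted? What becomes of the number when the geometries stay and the level changes?

Time for a convention. Unless something else is named, barriers are counted from the reactant at its lowest located minimum and given in electronic energy, in the gas phase, at ωB97M-V/def2-TZVP//B3LYP-D3(BJ)/def2-SVP. The calculation gives a barrier of 33.9 kcal/mol in electronic energy above the reactant at its lowest located minimum at ωB97M-V/def2-TZVP//B3LYP-D3(BJ)/def2-SVP in the gas phase.

Now the zero. The path has a minimum of its own at the reactant end. That zero carries a barrier of 33.9 kcal/mol in electronic energy above the minimum at the reactant end of the path at ωB97M-V/def2-TZVP//B3LYP-D3(BJ)/def2-SVP in the gas phase.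

Next I hold the geometries fixed and change the level alone. With the saddle point and the minima on both sides kept as optimised at B3LYP-D3(BJ)/def2-SVP, the barrier in electronic energy above the reactant at its lowest located minimum in the gas phase comes to 31.0 kcal/mol at B3LYP-D3(BJ)/def2-SVP, 29.4 kcal/mol at B3LYP-D3(BJ)/def2-TZVP, 35.3 kcal/mol at ωB97X-D/6-311+G(d,p) and 33.9 kcal/mol at ωB97M-V/def2-TZVP.

Then I take each shift against the level of the geometries, one by one. Going from B3LYP-D3(BJ)/def2-SVP to B3LYP-D3(BJ)/def2-TZVP//B3LYP-D3(BJ)/def2-SVP, in electronic energy in the gas phase, lowers the barrier, counted from the reactant at its lowest located minimum, by 1.6 kcal/mol. Going from B3LYP-D3(BJ)/def2-SVP to ωB97X-D/6-311+G(d,p)//B3LYP-D3(BJ)/def2-SVP, in electronic energy in the gas phase, raises the barrier, counted from the reactant at its lowest located minimum, by 4.3 kcal/mol.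

Where does the step lead? I have the two ends of the path in view. The step shows a -9.2 kcal/mol reaction energy in electronic energy between the minima at the two ends of the path at B3LYP-D3(BJ)/def2-SVP in the gas phase. It also shows a -5.3 kcal/mol reaction energy in electronic energy between the minima at the two ends of the path at ωB97M-V/def2-TZVP//B3LYP-D3(BJ)/def2-SVP in the gas phase.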